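`[Rh+:4]<-1<-2<-3<-4([N:1](C(=O)c5[cH:3]cc(O)c6C[C@@](Oc56)([C@H]5CC=C(CC5)C)C)OC)(<-[c]5([c]1([c]4([c]2([c-]35C)C)C)C)C)[O:6]C(C)=[O:5]`

You asked what Rh4 does to the aromatic ring in this step, and the place to begin is the set of groups beside the metal: N1, O6 and a carbon ring held side-on. Here is the step, from start to end: `[Rh+:4]<-1<-2<-3<-4([N:1](C(=O)c5[cH:3]cc(O)c6C[C@@](Oc56)([C@H]5CC=C(CC5)C)C)OC)(<-[c]5([c]1([c]4([c]2([c-]35C)C)C)C)C)[O:6]C(C)=[O:5]>>[Rh+:4]1<-2<-3<-4<-5(<-[c]6([c]2([c-]3(C)[c]5(C)[c]46C)C)C)(<-[O:6]=C([OH:5])C)[N:1](C(=O)c2c3O[C@@]([C@H]4CC=C(C)CC4)(Cc3c(O)c[c:3]12)C)OC`

The ligands on Rh4 at the start include pentamethylcyclopentadienyl and acetate. The charges drawn on the metal and on its ring cancel, and the complex is neutral. N1 belongs to the organic partner: it carries a methoxy group and an amide carbonyl, and that carbonyl leads to an aromatic ring. The same aromatic ring holds a phenol hydroxyl and is fused to a ring containing oxygen, whose quaternary carbon carries a methyl group and a methylcyclohexene group. C3 sits on the aromatic ring beside the carbon bearing the amide carbonyl, and it carries H3. O5 is the carbonyl oxygen on the same carbon as O6.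

What happens here is a metalation of an aromatic carbon by rhodium, with the proton passed to a bound carboxylate. In the drawing Rh4-C3 and H3-O5 form while C3-H3 breaks. At the end a new ring runs through Rh4, N1, the amide carbon and the aromatic carbons, and the acetate has become acetic acid, held on the metal through O6. The neural network potential OrbMol v2 provided the energies and geometries.

The drawing leaves some things open. How far must the metal reach to take hold of C3? While the hydrogen is in flight, does it sit nearer C3 or nearer O5, and does it travel in a line? Does the metal loosen its hold on O6 or N1 along the way? What does the passage cost, and where does the end lie?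

Take the metal first. Rh4-C3 moves from 2.78 Å through 2.20 Å at the transition state to 2.04 Å. Next comes the travelling atom. C3-H3 moves from 1.08 Å at the start to 1.34 Å at the saddle point. At the saddle point H3-O5 is 1.33 Å, at the end 0.99 Å. At the saddle point the angle C3-H3-O5 comes to 161°. Now look around the metal. Rh4-O6 passes from 2.07 Å at the start to 2.10 Å in the transition structure and to 2.20 Å at the end. Rh4-N1 passes from 2.04 Å through 2.03 Å at the saddle to 2.02 Å. The angle O6-Rh4-C3 measures 102° in the transition state. The angle N1-Rh4-C3 runs from 78° in the transition structure to 79° at the end.

That leaves the energies. OrbMol v2 was fitted to ωB97M-V/def2-TZVPD; a small network trained at this level on like steps corrected its electronic energies. Zero-point energy is missing from the electronic energies, and a hydrogen moves in this step. Barriers count from the starting minimum, as gas-phase electronic energy. The path passes over a saddle point 15.9 kcal/mol above the start. The path was followed from one starting conformer. The barrier is counted from the form with a free carboxylate arm, not from the chelate. The end lies at 0.5 kcal/mol against the start, which counts as level.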